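`CO[C:1]1=[CH:8][C:6](=O)[C@@H:2]1Cl`

What happens to the bonds of this chlorinated four-membered ring when it reacts, and how high is the barrier?

No bond has to be made between atoms that were apart, and the one bond that has to be broken is C6-C2, in this drawing: `CO[C:1]1=[CH:8][C:6](=O)[C@@H:2]1Cl>>CO/[C:1]([CH:8]=[C:6]=O)=[CH:2]/Cl`. The step drawn here, read from left to right, is an electrocyclic ring opening of a cyclobutenone to a vinylketene.

Start on the left. The reactant is a ring of four carbon atoms, running C1, C8, C6, C2 and back to C1. C1 carries a methoxy group through its oxygen and is joined to C8 by the one carbon-carbon double bond of the ring. C8 bears a single hydrogen. C6 is a carbonyl carbon, with its oxygen outside the ring, and it has single bonds to C8 and to C2. C2 bears one hydrogen and the chlorine atom, and it is the stereocentre of the molecule as drawn. C2 lies between the carbon that holds the methoxy group and the carbonyl carbon.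

Now the right side. C6-C2 breaks, and it is the one bond that does so; no bond forms between atoms that were apart. The four-membered ring is gone, and an open chain of the carbons C6, C8, C1 and C2 remains. C6-C8 rises to a double bond, and C6, which keeps its oxygen, now stands in a ketene unit with double bonds on both sides. C8-C1 drops to a single bond, and C8 keeps its hydrogen. C1-C2 rises to a double bond: C1 keeps the methoxy group, and C2 keeps its hydrogen and the chlorine and is no stereocentre now. As drawn, the methoxy group and the chlorine stand trans across C1-C2.

Both barriers count from the reactant at its lowest located minimum, at B3LYP-D3(BJ)/def2-SVP in the gas phase, with geometries and harmonic frequencies of that level; in this class one molecule passes through the saddle point. Vibrations keep half a quantum each even at absolute zero: the zero-point energy; its change on the way to the saddle point goes into the barrier. A correction of -1.8 kcal/mol leads from 29.8 kcal/mol in electronic energy to 28.0 kcal/mol with zero-point energy. Four in five of 606 counted reactions of the class show a correction from -1.9 kcal/mol to -1.5 kcal/mol, median -1.7 kcal/mol. Taking 1.7 kcal/mol off the electronic barrier of each of these reactions gave the one with zero-point energy to within 0.2 kcal/mol in at least four cases in five: the margin to keep. What the median correction gives here, 28.1 kcal/mol, misses the computed 28.0 kcal/mol by 0.1 kcal/mol: inside the margin.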